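Let us start with what the forecaster has in front of it and what is hidden from it. It sees the two drawn molecules, the product, the bonds that change, the level and the medium. It sees no number from the calculation. On the board we write `F[C:2]([CH:10]=[CH2:7])=[CH2:3].C[N:4](C)/[CH:1]=[CH:5]/C=O>>C[N:4](C)[C@H:1]1[CH2:3][C:2](F)=[CH:10][CH2:7][C@@H:5]1C=O`, and we fix the names: partner A is `[CH2:7]=[CH:10][C:2](=[CH2:3])F`, which bears C2, C3, C7 and C10, and partner B is `C[N:4](C)/[CH:1]=[CH:5]/C=O`, which bears C1, N4 and C5.

Reading the drawing is free for all of us. C7-C5 forms and C3-C1 forms, so a six-membered carbocycle closes in the product. The fluorine stands on C2, the dimethylamino nitrogen N4 on C1, and the aldehyde group on C5. C10-C2 rises to a double bond, while C7-C10 drops to a single bond, C2-C3 drops to a single bond and C5-C1 drops to a single bond.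

Now the reasoning from the structures alone. The forecaster reasoned that the amino group pushes electron density through the C5-C1 double bond toward the aldehyde group, and it reasoned that C1 should carry positive character and C5 negative character. The forecaster thought that the fluorine feeds density toward C3, so that C3 should be the nucleophilic end that meets C1. It therefore expected C3-C1 to be the closer contact at the saddle point and C7-C5 to be the longer one. The forecaster argued that the amino group blunts the electron demand of the alkene, and it expected the cost of bringing two molecules together to add to the barrier. The forecaster judged that both new bonds would still be beyond their final lengths, so the saddle point should lie midway along the path.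

We turn to the optimised saddle point, the exo one with six of the labelled atoms in a ring, and we take the geometry bond by bond. On the side of the aldehyde-bearing carbon the structure has C7-C5 at 2.16 Å at the transition state. For this contact, the forecast of 2.50 Å for C7-C5 is 0.34 Å longer than the calculated value. On the side of the nitrogen-bearing carbon we find C3-C1 at 2.19 Å. The forecast of 2.15 Å for C3-C1 is 0.04 Å shorter than the calculated value and counts as a hit.

How far have the bonds come? A word on definitions before we answer: the charges are IAO charges and the bond orders are of Wiberg's kind, in the IAO basis, at B3LYP-D3(BJ)/def2-SVP. With that settled, C7-C5 has made 44% of its change in bond order at the transition state, and C3-C1 has made 40% of its change in bond order. We can also write down that on average the two forming bonds stand at 42% of their change in bond order. As to where the saddle point lies on the path, the blind forecast that the transition state would be central holds: this is a central transition state.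

Finally the energy, and here we need the convention on the board: energies are given in free energy (low modes after Grimme, 1 atm) at ωB97M-V/def2-TZVP//B3LYP-D3(BJ)/def2-SVP in the gas phase, unless something else is named, and a barrier is counted from the separated molecules. The product side comes with a reaction energy in free energy (low modes after Grimme, 1 atm) between the separate, relaxed molecules of the two sides at ωB97M-V/def2-TZVP//B3LYP-D3(BJ)/def2-SVP in the gas phase that comes to -13.9 kcal/mol. For the climb itself the calculation gives a barrier of 40.3 kcal/mol in free energy (low modes after Grimme, 1 atm) above the separated molecules at ωB97M-V/def2-TZVP//B3LYP-D3(BJ)/def2-SVP in the gas phase. Set against that number, the blind forecast of 30.0 kcal/mol for the barrier in free energy (low modes after Grimme, 1 atm) above the separated molecules at ωB97M-V/def2-TZVP//B3LYP-D3(BJ)/def2-SVP in the gas phase lies 10.3 kcal/mol under the calculated value.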